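What happens, bond by bond, in the step `CS(=O)(=O)[N:1]=[N+:3]=[N-:7].CN(C)[C:9]#[C:5]C>>CN(C)[c:9]1[n:1](S(C)(=O)=O)[n:3][n:7][c:5]1C`, in which partner A is `CS(=O)(=O)[N:1]=[N+:3]=[N-:7]`, which bears N1, N3 and N7, and partner B is `C[C:5]#[C:9]N(C)C`, which bears C5 and C9?

Start with the frontier orbitals: the calculation places the HOMO of partner A at -8.2 eV at B3LYP-D3(BJ)/def2-SVP and the LUMO of partner A at -2.1 eV at B3LYP-D3(BJ)/def2-SVP. Partner B has the HOMO of partner B at -5.2 eV at B3LYP-D3(BJ)/def2-SVP and the LUMO of partner B at 1.5 eV at B3LYP-D3(BJ)/def2-SVP. Which pairing of filled and empty orbital has the narrower gap? The gap from the HOMO of partner A to the LUMO of partner B at B3LYP-D3(BJ)/def2-SVP, 9.7 eV, is larger than the gap from the HOMO of partner B to the LUMO of partner A at B3LYP-D3(BJ)/def2-SVP, 3.2 eV.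

As drawn, from left to right, this step is a 1,3-dipolar cycloaddition of an azide to an alkyne.

As drawn, two bonds form, N1-C9 and N7-C5, and the product holds a five-membered ring. The methylsulfonyl group stands on N1, the dimethylamino group on C9 and the methyl group on C5. Which of the two new bonds comes further by the transition state, and how does charge move between the partners?

The charges are IAO charges and the bond orders are of Wiberg's kind, in the IAO basis, at B3LYP-D3(BJ)/def2-SVP. On the carbon side, the calculation has a charge of -0.15 e on C5 at the reactant end of the path and a charge of -0.08 e on C5 at the transition state. At the neighbouring carbon, the structures carry a charge of 0.00 e on C9 at the reactant end of the path and a charge of 0.07 e on C9 at the transition state. On the azide side, the terminal nitrogen has a charge of -0.10 e on N7 at the reactant end of the path and a charge of -0.12 e on N7 at the transition state. The sulfonyl-bearing nitrogen has a charge of -0.53 e on N1 at the reactant end of the path and a charge of -0.57 e on N1 at the transition state.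

How long are the two new bonds at the saddle point? The optimised structure has 2.78 Å for N1-C9 and 2.10 Å for N7-C5. As for the sequence, along the path N7-C5 changes before N1-C9. In terms of bond order, N7-C5 stands at 24% of its change in bond order at the transition state, while N1-C9 stands at 5% of its change in bond order. The two forming bonds have made 15% of their change in bond order on average, and the transition state is early.

What of the two bonds whose order goes down, N3-N7 and C9-C5? The saddle point holds a bond order of 2.13 for N3-N7 at the transition state and a bond order of 2.34 for C9-C5.

Is there an intermediate on the way to the ring? The path runs in one stage.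

How high is the climb to this point? Energies are given in electronic energy at ωB97M-V/def2-TZVP//B3LYP-D3(BJ)/def2-SVP in the gas phase and a barrier is counted from the complex of the two partners, unless something else is named. The step has a barrier of 12.9 kcal/mol in electronic energy above the complex of the two partners at ωB97M-V/def2-TZVP//B3LYP-D3(BJ)/def2-SVP in the gas phase.

Where does the step end? The path closes with a reaction energy of -61.0 kcal/mol in electronic energy between the minima at the two ends of the path at ωB97M-V/def2-TZVP//B3LYP-D3(BJ)/def2-SVP in the gas phase.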